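`C[C@H:1]1[CH:5]=[C:4](C=O)[CH2:2][C:8]1=[O:3]>>C/[CH:1]=[CH:5]/[C:4](C=O)=[CH2:2].[C-:8]#[O+:3]`

`C[Si](C)(C)C[C:4]1=[CH:5][C@@H:1](C)[C:8](=[O:3])[CH2:2]1>>C[Si](C)(C)C[C:4](/[CH:5]=[CH:1]/C)=[CH2:2].[C-:8]#[O+:3]`

Each of the two reactions drawn here, read from left to right, is a cheletropic loss of carbon monoxide from a cyclic ketone to a diene.

The single change between the two structures stands on C4: the formyl member carries a formyl group there, and the (trimethylsilyl)methyl member carries a methylene linked to a silicon atom with three methyl groups. Each reactant is a five-membered ring ketone, its ring built from C1, C5, C4, C2 and C8. C8 is the carbonyl carbon, double-bonded to O3 and flanked by C1, which bears a methyl group, and by the ring methylene C2. C5 and C4 share the ring double bond. In both reactions, C1-C8 and C2-C8 break in the same step, and no new bond joins atoms that were apart. C5-C4 drops to a single bond, while C1-C5 and C4-C2 each rise to a double bond and C8-O3 rises to a triple bond. The changed group therefore stands on neither atom that loses its bond to C8: its carbon C4 lies next to C2 and two bonds from C8. The products are carbon monoxide, made of C8 and O3, and an open-chain diene. In that diene, the methyl group remains on C1, C2 is the methylene end, and C4, an inner diene carbon, keeps the changed group.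

Either member's barrier starts from the reactant at its lowest located minimum; each structure is the one optimised at B3LYP-D3(BJ)/def2-SVP, whatever the level of its energy; electronic energy and the gas phase apply to every barrier here; two barriers that lie 1.0 kcal/mol or less apart count as too close to call. The formyl member comes to a barrier of 50.3 kcal/mol at M06-2X/def2-TZVP, the (trimethylsilyl)methyl member to one of 51.9 kcal/mol: the formyl member has the lower barrier, by 1.6 kcal/mol. At ωB97M-V/def2-TZVP one finds a barrier of 52.9 kcal/mol for the formyl member and of 54.5 kcal/mol for the (trimethylsilyl)methyl member; between the two lies a gap of 1.6 kcal/mol, the formyl member being the lower. Going from M06-2X/def2-TZVP to ωB97M-V/def2-TZVP, the barrier of the formyl member moves by +2.6 kcal/mol, that of the (trimethylsilyl)methyl member by +2.6 kcal/mol: taken as the (trimethylsilyl)methyl member's barrier less the formyl member's, the gap is +1.6 kcal/mol before the change and after, the same to the tenth. Over 320 counted pairs, made of 264 reactions of this class, the median size of a barrier's move is 2.4 kcal/mol, that of a gap's move 0.2 kcal/mol; 0.4 kcal/mol or less is the move of eight gaps in ten; counted over the 144 pairs whose gap is called at M06-2X/def2-TZVP: the same order at ωB97M-V/def2-TZVP in 123, the other order in none, too close to call in 21; the count takes in this pair too. Turning to a further pair of the class, take the gap at M06-2X/def2-TZVP as the estimate of the gap at ωB97M-V/def2-TZVP, usually to within 0.4 kcal/mol; against a gap's 0.2 kcal/mol, a barrier's own median move is 2.4 kcal/mol: twice as much or more; what is counted is what the change of level does to a pair's gap, not the error of either level. This pair's gap moves by 0.0 kcal/mol, within the allowance of 0.4 kcal/mol; and the order stands: the lower barrier is the formyl member's at M06-2X/def2-TZVP and at ωB97M-V/def2-TZVP.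

How often such an estimate holds was counted on some computed cases of the class; for further cases it may hold less often.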